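The ylide `C/[N+:3]([CH2-:6])=[CH:5]/C#N` carries a methyl group on N3, a cyano group on C5 and two hydrogens on C6, with a formal positive charge on N3 and a formal negative charge on C6. C5 also holds one hydrogen. The alkyne `CO[C:9]#[C:2]C` carries a methoxy group on C9 and a methyl group on C2, so each end of its triple bond has one substituent. The step is drawn as `C/[N+:3]([CH2-:6])=[CH:5]/C#N.CO[C:9]#[C:2]C>>CO[C:9]1=[C:2](C)[CH2:6][N:3](C)[C@@H:5]1C#N`. Three atoms of the ylide, C6, N3 and C5, and two atoms of the alkyne, C9 and C2, make up the ring of the product `CO[C:9]1=[C:2](C)[CH2:6][N:3](C)[C@@H:5]1C#N`, a five-membered ring that contains one nitrogen. Two new bonds close that ring: C5-C9 forms between the cyano-bearing carbon and the methoxy-bearing carbon, and C6-C2 forms between the methylene end and the methyl-bearing carbon. In the same step C9-C2 drops to a double bond, which still bears the methoxy group on C9 and the methyl group on C2. The carbon-nitrogen double bond drawn in the ylide is a single bond in the product. Nothing leaves: every atom of the two partners is in the product. The two formal charges of the ylide are gone from the drawing of the product, where N3 is a neutral ring amine bearing its methyl group. C6 is now a ring methylene, and C5 has four different neighbours, namely hydrogen, the cyano group, N3 and C9, and it is drawn as a stereocentre. The alkyne has two different ends and the ylide has two different carbon termini, so two pairings can be drawn; the product as drawn is the one with the methoxy-bearing carbon next to the cyano-bearing carbon.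

No structure was relaxed in a solvent: each number there rests on single points at the gas-phase geometries and is set against the gas phase; energies are electronic, at B3LYP-D3(BJ)/def2-SVP, the barrier counted from the complex of the two partners; 0.5 kcal/mol or less counts as about the same. The calculation gives this step a barrier of 11.2 kcal/mol in the gas phase. Acetonitrile leaves the barrier unchanged to the tenth of a kcal/mol in the conductor-like model and raises it by 0.1 kcal/mol in SMD: both count as about the same as in the gas phase. Toluene leaves the barrier unchanged to the tenth of a kcal/mol in the conductor-like model and leaves it unchanged to the tenth of a kcal/mol in SMD: both count as about the same as in the gas phase. Acetonitrile and toluene leave the barrier about where the other does, 0.0 kcal/mol apart, both in the conductor-like model. The charges are IAO charges. The labelled atoms are the ylide carbons C5 and C6, the ylide nitrogen N3 and the alkyne carbons C9 and C2; at them C5-C9 and C6-C2 form, and C9-C2 drops to a double bond. The labelled atoms bear 0.18 e less charge, whatever its sign, at the transition state than at the reactant end of the path. In every 100 steps computed alike whose labelled atoms bear over 0.10 e less charge, signs aside, at the transition state, acetonitrile in the conductor-like model lowers the barrier in 31, raises it in 33 and leaves it about the same in 36: this step belongs to the 36 with about the same barrier; in SMD acetonitrile leaves this step's barrier about the same.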